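Read this drawing for the bonds that have to be made and broken: `CCC[C@@H:5]([CH2:9]C)[N+:4](C)(C)[O-:3]>>CCC/[CH:5]=[CH:9]/C.C[N:4](C)[OH:3]`. As drawn, from left to right, this step is a Cope elimination. Which bonds, then? You have to make H9-O3, and you have to break H9-C9 and C5-N4. What stands on the left? One molecule, an amine oxide: N4 carries a formal plus charge, two methyl groups and C5, and O3 sits on N4 with a formal minus charge. Now look at the two carbons that react. C5 is a stereocentre, drawn with one hydrogen, a propyl chain, N4 and C9. Its neighbour C9 holds H9, one further hydrogen and a methyl group. What stands on the right? Two separate neutral molecules. One is an alkene with a chain of six carbons, `C/[CH:9]=[CH:5]/CCC`, in which C9-C5 rises to a double bond. You see that bond drawn trans, with the propyl chain on C5 and the methyl group on C9 across it from each other, and C5 is a stereocentre no longer. The other is dimethylhydroxylamine, `C[N:4](C)[OH:3]`, where H9 has passed from C9 to O3, and where neither N4 nor O3 carries a formal charge. By reaction energy is meant the difference between the separate, relaxed molecules of the two sides; the energies are electronic, in the gas phase; the geometries come from B3LYP-D3(BJ)/def2-SVP and stay the same at both levels. At B3LYP-D3(BJ)/def2-SVP this step's reaction energy is 2.0 kcal/mol; at B3LYP-D3(BJ)/def2-TZVP it is -0.1 kcal/mol: a shift of -2.1 kcal/mol; the two levels give the reaction energy opposite signs. Over 81 counted steps of this class, the median shift is -3.1 kcal/mol and eight of ten fall between -4.4 kcal/mol and -2.0 kcal/mol; among those counted, this step lies inside that span. For a further step in this class, the estimate of the reaction energy at B3LYP-D3(BJ)/def2-TZVP is the value at B3LYP-D3(BJ)/def2-SVP less 3.1 kcal/mol, usually to within 1.3 kcal/mol, that span's farthest reach from its median; it is the shift's spread that the margin measures: how near either level comes to the true value is another matter. On this step: 2.0 kcal/mol less 3.1 kcal/mol gives -1.1 kcal/mol; the value computed at B3LYP-D3(BJ)/def2-TZVP is -0.1 kcal/mol; the difference, 1.0 kcal/mol, is inside the margin; taken over unchanged, the value at B3LYP-D3(BJ)/def2-SVP would lie 2.1 kcal/mol from the one at B3LYP-D3(BJ)/def2-TZVP.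

How often such an estimate holds was counted on some computed cases of the class; for further cases it may hold less often.

With the geometries unchanged, a better level, ωB97M-V/def2-TZVP, gives this step a reaction energy of +3.4 kcal/mol. In electronic energy the step is therefore uphill, not downhill.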